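Which bonds have to be made and broken in `C[C:5](=[O:8])[C:7](c1ccncc1)=[C:2]=[O:6].CO[C:1]#[CH:3]>>CO[c:1]1[o:8][c:5](C)[c:7](-c2ccncc2)[c:2](=[O:6])[cH:3]1`?

The step drawn here, read from left to right, is a [4+2] cycloaddition of an alpha-oxoketene with an alkyne to a 4H-pyran-4-one.

Two bonds have to be made, O8-C1 and C2-C3, and none of the bonds between these atoms breaks outright. Let us take the two molecules one at a time to see where those labels stand. The alpha-oxoketene `C[C:5](=[O:8])[C:7](=[C:2]=[O:6])c1ccncc1` holds its ketene chain in C7, C2 and O6: C7 is doubly bonded to C2, and C2 is doubly bonded to O6. C7 bears two further groups. One is a pyridine ring, joined through the carbon opposite its nitrogen. The other is an acetyl group, whose carbonyl carbon C5 carries a methyl group and is doubly bonded to O8. Reading along the chain, you meet O8, C5, C7 and C2: these four atoms form one part of the new ring, with O8 and C2 at its ends. The alkyne `[CH:3]#[C:1]OC` supplies the other two ring atoms. C1 bears a methoxy group, C3 bears a hydrogen, and the two are joined by a triple bond.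

Now the changes. O8 attaches to C1, the alkyne carbon with the methoxy group, and C2 attaches to C3, the alkyne carbon with the hydrogen. O8-C5 drops to a single bond, C5-C7 rises to a double bond, C7-C2 drops to a single bond, and C1-C3 becomes a double bond. O6 is doubly bonded to C2 in both drawings. The product `CO[c:1]1[cH:3][c:2](=[O:6])[c:7](-c2ccncc2)[c:5](C)[o:8]1` has a new six-membered ring of O8, C1, C3, C2, C7 and C5; O8 now bridges C1 and C5, and C2 carries O6 as a ring carbonyl.

Both barriers count from the separated molecules, at B3LYP-D3(BJ)/def2-SVP in the gas phase, with geometries and harmonic frequencies of that level; in this class two molecules meet at the saddle point. The energy that vibrations keep at absolute zero, the zero-point energy, differs between starting point and saddle point: that difference is added. In electronic energy 5.3 kcal/mol, with zero-point energy 6.1 kcal/mol: this reaction's correction comes to +0.8 kcal/mol. In the 239 reactions counted for this class the median correction is +1.0 kcal/mol, four in five from +0.7 kcal/mol to +1.3 kcal/mol. Among these reactions a correction of +1.0 kcal/mol brought the electronic barrier to the one with zero-point energy, within a margin of 0.3 kcal/mol, in at least four cases in five. 5.3 kcal/mol plus 1.0 kcal/mol makes 6.3 kcal/mol; computed: 6.1 kcal/mol; the gap, 0.2 kcal/mol, lies inside the margin.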